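`C[C:1](O)([CH:7]=O)[CH2:9][OH:3]`

A: On the left of the drawing, C1 carries a methyl group, a hydroxyl group and the formyl carbon C7, and its neighbour C9 is a methylene carrying the hydroxyl oxygen O3. The step as drawn is `C[C:1](O)([CH:7]=O)[CH2:9][OH:3]>>C[C:1](O)([OH:3])[CH2:9][CH:7]=O`.

B: And on the right?

A: C1 carries the methyl group and two hydroxyl groups, and C9 carries the formyl group. C9-C7 forms and C1-O3 forms; C1-C7 breaks and C9-O3 breaks. The formyl group and O3 trade places between C1 and C9.

B: What would someone with only the structures have expected of the cost?

A: The forecaster reasoned that both groups must pass through bridged arrangements at the same time. It argued that no outside nucleophile or base could help, and it assumed that the hydroxyl protons could not shuttle to assist. The barrier should sit above anything in ordinary polar chemistry.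

B: And of the timing?

A: The forecaster reasoned that a loosening C1-C7 would leave an electron deficiency on C1 stabilised by the oxygen lone pair and the methyl group. It argued that losing O3 early would leave a poorly stabilised primary centre on C9. C9-C7 should therefore form while C1-C7 stretches, and O3 should leave C9 only afterward. The forecaster pictured two stages through the one saddle point. The transition state should be central, with both groups partly bridged.

B: Then to the calculation. On what footing do its numbers stand?

A: Throughout, barriers are counted from the minimum at the reactant end of the path; unless something else is named they are given in electronic energy, in the gas phase, at B3LYP-D3(BJ)/def2-SVP. The charges are IAO charges and the bond orders are of Wiberg's kind, in the IAO basis.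

B: Where do C1-C7 and C9-O3 stand near the start of the stretch?

A: 4% into the stretch of the path in which the bonds change, the electronic energy at B3LYP-D3(BJ)/def2-SVP in the gas phase stands at 26.4 kcal/mol above the minimum at the reactant end of the path; C9-C7 is 2.48 Å long (bond order 0.01), C1-O3 is 2.42 Å long (0.03), C1-C7 is 1.90 Å long (0.75), C9-O3 is 1.43 Å long (0.97).

B: Where does the transition state lie?

A: The transition state comes at 49% of the stretch of the path in which the bonds change.

B: How far have the four bonds changed there?

A: The blind forecast that the transition state would be central holds: the four forming and breaking bonds have made 50% of their change in bond order at the transition state, on average: by that measure (under 40% early, over 60% late) it is central; where it lies on the way, in per cent of the stretch, is another measure.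

B: How high is that saddle point?

A: The calculation gives a barrier of 99.2 kcal/mol in electronic energy above the minimum at the reactant end of the path at ωB97M-V/def2-TZVP//B3LYP-D3(BJ)/def2-SVP in the gas phase. Beside it stands a barrier of 95.2 kcal/mol in electronic energy above the minimum at the reactant end of the path at B3LYP-D3(BJ)/def2-SVP in the gas phase. The blind forecast of 62.0 kcal/mol for the barrier in electronic energy above the minimum at the reactant end of the path at B3LYP-D3(BJ)/def2-SVP in the gas phase lies 33.2 kcal/mol under the calculated value.

B: Do the bonds change together or one after the other?

A: Along the path C1-C7 changes before C9-C7. Along the path C9-O3 changes before C1-O3.

B: And C9-C7 against C9-O3?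

A: The blind forecast that C9-C7 would change before C9-O3 along the path has the numbers leaning against it: the bond orders late in the stretch put C9-O3 ahead, though not by enough on every measure for a firm call.

B: What do C9-C7 and C1-O3 look like further along?

A: 75% into the stretch of the path in which the bonds change, the electronic energy at B3LYP-D3(BJ)/def2-SVP in the gas phase stands at 59.2 kcal/mol above the minimum at the reactant end of the path; C9-C7 is 1.78 Å long (bond order 0.82), C1-O3 is 2.02 Å long (0.60), C1-C7 is 2.48 Å long (0.02), C9-O3 is 2.22 Å long (0.04). At 75% of that stretch the path is not yet at its end: the energy there lies 68.4 kcal/mol above the minimum at the product end of the path. Next comes a -9.2 kcal/mol reaction energy in electronic energy between the minima at the two ends of the path at B3LYP-D3(BJ)/def2-SVP in the gas phase.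

B: How many stages does the path have?

A: The blind forecast that the path would run in two stages does not hold: the path runs in one stage.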